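What sits on the reacting atoms in `[N-:3]=[N+:6]=[O:2].C[C:4](C)=[CH:1]C1CC1>>C[C:4]1(C)[N:3]=[N:6][O:2][C@H:1]1C1CC1`? C4 bears two methyl groups, and C1 bears one hydrogen and a cyclopropyl group; C1 and C4 are the two ends of the double bond of `CC(C)=CC1CC1`.

As drawn, from left to right, this step is a 1,3-dipolar cycloaddition of nitrous oxide to an alkene.

What does `[N-:3]=[N+:6]=[O:2]` bring to the alkene? Its three atoms stand in a chain, N3, N6, O2, joined by two double bonds. N3 at one end carries the formal negative charge, N6 in the middle carries the formal positive charge, and O2 at the other end carries no formal charge.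

Which ends are joined? The new bond O2-C1 ties oxygen to the carbon with the cyclopropyl group, and the new bond N3-C4 ties the nitrogen end to the carbon with the two methyl groups. C1-C4 drops to a single bond, and O2-N6 drops to a single bond.

What is new in `C[C:4]1(C)[N:3]=[N:6][O:2][C@H:1]1C1CC1`? A ring runs through C1, C4, N3, N6 and O2, and the formal charges are gone. C1 now bears O2 and is a stereocentre as drawn, and C4 bears N3 beside its two methyl groups.

Barriers from the separated molecules, in electronic energy, in the gas phase, on geometries optimised at B3LYP-D3(BJ)/def2-SVP. At B3LYP/def2-SVP this step's barrier is 29.6 kcal/mol, at B3LYP-D3(BJ)/def2-SVP 23.4 kcal/mol: a move by -6.2 kcal/mol. The moves of 284 steps computed alike in its class have the median -5.6 kcal/mol; eight of ten are found in the span from -6.5 kcal/mol to -4.7 kcal/mol: this step lies inside that span. Take the barrier at B3LYP/def2-SVP of a next step computed alike and add the median of its class; the barrier at B3LYP-D3(BJ)/def2-SVP should lie within 0.9 kcal/mol of that: eight of ten or more of the steps counted came within the allowance. Taken as it is, this step's barrier at B3LYP/def2-SVP misses the one at B3LYP-D3(BJ)/def2-SVP by 6.2 kcal/mol; once the median is added the distance is 0.6 kcal/mol (the sum: 24.0 kcal/mol): within the allowance. This step belongs to the 284 steps counted.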